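`C[Si:5](C)(C)[C@@H:8]1[CH:9]=[CH:4][CH:6]=[C:2]1F`

A trimethylsilyl group sits on C8 and a fluorine atom on the neighbouring C2 in the reaction `C[Si:5](C)(C)[C@@H:8]1[CH:9]=[CH:4][CH:6]=[C:2]1F>>C[Si:5](C)(C)[C@:2]1(F)[CH:8]=[CH:9][CH:4]=[CH:6]1`. The reactant is a cyclopentadiene: its ring has five carbon atoms, and C8 is the one saturated atom among them. C8 bears the silicon atom Si5 and a hydrogen atom besides its two ring neighbours, C2 and C9. The remaining ring atoms carry two double bonds, one between C9 and C4 and one between C6 and C2, so the fluorine stands on a doubly bonded carbon directly next to the carbon that holds silicon. The product is again a five-membered carbon ring, and it is an isomer of the reactant: both structures are neutral, and no atom enters or leaves. In the product, C2 carries both fluorine and silicon and is the saturated ring atom, while C8 keeps its hydrogen and is part of a double bond. The silyl group alone changes its place: the three methyl groups travel with silicon, the fluorine stays on C2 and the hydrogen stays on C8. C2 and C8 are directly bonded, so the silyl group passes across one ring bond. At silicon, Si5-C2 forms and Si5-C8 breaks. The ring answers in the same step: C2-C6 drops to a single bond, C4-C9 drops to a single bond, C8-C9 rises to a double bond and C6-C4 rises to a double bond. The fifth ring bond, joining the two atoms that exchange the silicon, is drawn single on both sides. The diene of the product runs through C8, C9, C4 and C6. How high is the barrier to this transfer of silicon between adjacent ring carbons?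

Each number in a solvent rests on single points at the gas-phase geometries, in electronic energy at B3LYP-D3(BJ)/def2-SVP, and is set against the gas phase; the barrier is counted from the minimum at the reactant end of the path; up to 0.5 kcal/mol counts as about the same. The calculation finds a barrier of 20.2 kcal/mol in the gas phase for the silyl transfer. For acetonitrile, the conductor-like model lowers the barrier by 0.3 kcal/mol; SMD lowers it by 0.6 kcal/mol: the first counts as about the same as in the gas phase. For toluene, the conductor-like model lowers the barrier by 0.2 kcal/mol; SMD lowers it by 0.3 kcal/mol: both count as about the same as in the gas phase. Between the two solvents in the conductor-like model the barrier differs by 0.1 kcal/mol, which counts as about the same. The charges are IAO charges. The labelled atoms as drawn are Si5, C2, C4, C6, C8 and C9, and the bonds that change at them are Si5-C2, Si5-C8, C8-C9, C6-C4, C2-C6 and C4-C9. The labelled atoms bear 0.16 e less charge, whatever its sign, at the transition state than at the reactant end of the path. In every 100 steps computed alike whose labelled atoms bear over 0.10 e less charge, signs aside, at the transition state, acetonitrile in the conductor-like model lowers the barrier in 31, raises it in 33 and leaves it about the same in 36: this step belongs to the 36 with about the same barrier; in SMD acetonitrile lowers this step's barrier.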